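I start with what sits on the reacting atoms. The diene `[CH2:8]=[CH:3][C:2](=[CH2:6])CC` carries an ethyl group on C2, an inner carbon. Its ends C8 and C6 are plain methylene ends. The dienophile `[CH2:1]=[CH:4]C(N)=O` carries a primary amide group on C4, and C1 is its methylene end. In the product `CC[C:2]1=[CH:3][CH2:8][C@@H:4](C(N)=O)[CH2:1][CH2:6]1` I find a six-membered ring. Two new bonds are needed: C8-C4 forms and C6-C1 forms. C3-C2 rises to a double bond. C8-C3, C2-C6 and C4-C1 each drop to a single bond. The reacting atoms form a ring of six atoms at the saddle point, endo, with the diene s-cis.

Now the height, before any number. The forecaster reasoned that the ethyl group is a weak donor that pushes up the diene's filled frontier orbital. It reasoned that the amide carbonyl pulls down the dienophile's empty orbital, but that an amide should do this more weakly than an ester or an aldehyde. The forecaster concluded that the acceleration would be limited. For the reaction energy, it argued that trading two pi bonds for two sigma bonds in a relaxed ring should release much energy.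

I fix the convention: unless something else is named, an energy here is an electronic energy at ωB97M-V/def2-TZVP on geometries from B3LYP-D3(BJ)/def2-SVP in the gas phase, and a barrier is counted from the separated molecules. The saddle point then stands as a 16.9 kcal/mol barrier in electronic energy above the separated molecules at ωB97M-V/def2-TZVP//B3LYP-D3(BJ)/def2-SVP in the gas phase. On that height, the blind forecast of 19.0 kcal/mol for the barrier in electronic energy above the separated molecules at ωB97M-V/def2-TZVP//B3LYP-D3(BJ)/def2-SVP in the gas phase was 2.1 kcal/mol too high. The product side comes out as a -47.7 kcal/mol reaction energy in electronic energy between the separate, relaxed molecules of the two sides at ωB97M-V/def2-TZVP//B3LYP-D3(BJ)/def2-SVP in the gas phase. The blind forecast of -40.0 kcal/mol for the reaction energy in electronic energy between the separate, relaxed molecules of the two sides at ωB97M-V/def2-TZVP//B3LYP-D3(BJ)/def2-SVP in the gas phase was 7.7 kcal/mol too high.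

Next I change the kind of energy, one step at a time. With zero-point energy I get an 18.7 kcal/mol barrier in electronic energy with zero-point energy above the separated molecules at ωB97M-V/def2-TZVP//B3LYP-D3(BJ)/def2-SVP in the gas phase. The thermal terms lead to a 17.9 kcal/mol barrier in enthalpy above the separated molecules at ωB97M-V/def2-TZVP//B3LYP-D3(BJ)/def2-SVP in the gas phase. Then comes a 32.1 kcal/mol barrier in free energy (harmonic, 1 atm) above the separated molecules at ωB97M-V/def2-TZVP//B3LYP-D3(BJ)/def2-SVP in the gas phase. As a shift, going from electronic energy to free energy (harmonic, 1 atm) at B3LYP-D3(BJ)/def2-SVP in the gas phase raises the barrier, counted from the separated molecules, by 15.2 kcal/mol.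

What about the soft vibrations? After Grimme, each vibration's entropy lies between that of a harmonic oscillator and that of a free rotor, closer to the rotor the softer the vibration is, while zero-point energy and enthalpy stay harmonic. Treated this way, the same saddle point has a 32.5 kcal/mol barrier in free energy (low modes after Grimme, 1 atm) above the separated molecules at ωB97M-V/def2-TZVP//B3LYP-D3(BJ)/def2-SVP in the gas phase. I hold the standard state for the end.

Now the level, same geometries: with the saddle point and the minima on both sides kept as optimised at B3LYP-D3(BJ)/def2-SVP, the barrier in electronic energy above the separated molecules in the gas phase comes to 9.1 kcal/mol at B3LYP-D3(BJ)/def2-SVP, 19.3 kcal/mol at B3LYP/6-31G(d), 13.6 kcal/mol at B3LYP-D3(BJ)/def2-TZVP, 16.2 kcal/mol at ωB97X-D/6-311+G(d,p) and 16.9 kcal/mol at ωB97M-V/def2-TZVP. Against the geometry's own level, going from B3LYP-D3(BJ)/def2-SVP to B3LYP-D3(BJ)/def2-TZVP//B3LYP-D3(BJ)/def2-SVP, in electronic energy in the gas phase, raises the barrier, counted from the separated molecules, by 4.5 kcal/mol. Likewise, going from B3LYP-D3(BJ)/def2-SVP to ωB97X-D/6-311+G(d,p)//B3LYP-D3(BJ)/def2-SVP, in electronic energy in the gas phase, raises the barrier, counted from the separated molecules, by 7.1 kcal/mol. And going from B3LYP-D3(BJ)/def2-SVP to B3LYP/6-31G(d)//B3LYP-D3(BJ)/def2-SVP, in electronic energy in the gas phase, raises the barrier, counted from the separated molecules, by 10.3 kcal/mol.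

Back to the standard state. I commit to the final quotation of this saddle point as a 30.6 kcal/mol barrier in free energy (low modes after Grimme, 1 M) above the separated molecules at ωB97M-V/def2-TZVP//B3LYP-D3(BJ)/def2-SVP in the gas phase.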